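Take nothing on trust here; read the atoms one by one. At the reactant end of the path stand two separate molecules, and the step as drawn runs `Fc1ccc([C:8]#[N+:4][S-:5])cc1.CC(C)(C)[C:9]#[CH:3]>>CC(C)(C)[c:9]1[s:5][n:4][c:8](-c2ccc(F)cc2)[cH:3]1`. As drawn, from left to right, this step is a 1,3-dipolar cycloaddition of a nitrile sulfide to an alkyne.

The molecule `Fc1ccc([C:8]#[N+:4][S-:5])cc1` carries a para-fluorophenyl group on C8. C8 is joined to N4 by a triple bond, N4 bears a formal positive charge, and N4 is joined to S5, which bears a formal negative charge. The second molecule, `CC(C)(C)[C:9]#[CH:3]`, carries a tert-butyl group on C9. C9 is joined to C3 by a triple bond, and C3 holds one hydrogen.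

The molecule on the right, `CC(C)(C)[c:9]1[s:5][n:4][c:8](-c2ccc(F)cc2)[cH:3]1`, holds a ring of five atoms and carries no formal charges. Walk round that ring: S5, N4, C8, C3, C9, and back to S5. The fluorophenyl group still stands on C8, the tert-butyl group on C9, and the hydrogen on C3. Set the two sides against each other and two bonds form: C8-C3 and S5-C9. Each joins an atom of one molecule to an atom of the other.

The drawing says which atoms meet; energies need a calculation, and its terms come next. Unless something else is named, an energy here is an electronic energy at B3LYP-D3(BJ)/def2-SVP in the gas phase, and a barrier is counted from the complex of the two partners. By bond order is meant the Wiberg bond order in the IAO basis, by charge the IAO charge.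

Now C8 and C3, S5 and C9: how far apart do they stand, and at what energy? 1% into the stretch of the path in which the bonds change, the electronic energy at B3LYP-D3(BJ)/def2-SVP in the gas phase stands at 10.9 kcal/mol above the complex of the two partners; C8-C3 is 2.56 Å long (bond order 0.07), S5-C9 is 3.09 Å long (0.06).

Where does the transition state lie? The transition state lies at 20% of the stretch of the path in which the bonds change. How far have the two forming bonds come at that point? The two forming bonds have made 18% of their change in bond order at the transition state, on average: by that measure (under 40% early, over 60% late) it is early; where it lies on the way, in per cent of the stretch, is another measure. Along the path the bonds change in one stage.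

And how high does the transition state stand? The calculation finds a barrier of 14.1 kcal/mol in electronic energy above the complex of the two partners at B3LYP-D3(BJ)/def2-SVP in the gas phase. Beside it stands a barrier of 17.2 kcal/mol in electronic energy above the complex of the two partners at ωB97M-V/def2-TZVP//B3LYP-D3(BJ)/def2-SVP in the gas phase.

What has become of C8-C3 and S5-C9 at the close of the stretch? 100% into the stretch of the path in which the bonds change, the electronic energy at B3LYP-D3(BJ)/def2-SVP in the gas phase stands at 61.2 kcal/mol below the complex of the two partners; C8-C3 is 1.47 Å long (bond order 1.18), S5-C9 is 1.88 Å long (1.08). Is that all? At 100% of that stretch the path is not yet at its end: the energy there lies 12.4 kcal/mol above the minimum at the product end of the path. The calculation gives a reaction energy in electronic energy between the minima at the two ends of the path at B3LYP-D3(BJ)/def2-SVP in the gas phase that comes to -73.6 kcal/mol.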